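In `[CH:3]#[N+:5][NH-:4].CC(C)N(C)[C:9]#[N:7]>>CC(C)N(C)[c:9]1[nH:4][n:5][cH:3][n:7]1`, one molecule is a chain of three heavy atoms with a hydrogen on each end, on C3 and on N4, and the other carries an amine nitrogen with a methyl and an isopropyl group directly on its nitrile carbon C9. The step drawn here, read from left to right, is a 1,3-dipolar cycloaddition of a nitrile imine to a nitrile. In the nitrile imine, C3 is tied to N5 by a triple bond and N5 to N4 by a single bond; as drawn, N5 bears a positive formal charge and N4 a negative one. In the nitrile, C9 is tied to N7 by a triple bond, and N7 has no other neighbour. Two bonds form across these ends: C3-N7 joins the carbon end of the chain to the nitrile nitrogen, and N4-C9 joins the nitrogen end to the nitrile carbon. The product is a five-membered ring with neither formal charge left. C3-N5 and N7-C9 drop to double bonds in that ring, C3 and N4 each bear a hydrogen, and C9 bears the amine nitrogen. Both barriers count from the separated molecules, at B3LYP-D3(BJ)/def2-SVP in the gas phase, with geometries and harmonic frequencies of that level; in this class two molecules meet at the saddle point. At absolute zero the vibrations still hold energy, the zero-point energy; its change up to the saddle point corrects the electronic barrier. In electronic energy the barrier is 5.6 kcal/mol, with zero-point energy 6.9 kcal/mol: this step's correction comes to +1.3 kcal/mol. The class is counted over 39 steps: their median correction is +0.8 kcal/mol, and four in five of them fall between +0.5 kcal/mol and +1.3 kcal/mol; the step told here lies at the upper end of that range. A margin of 0.5 kcal/mol around the electronic barrier plus 0.8 kcal/mol took in at least four in five of these steps: keep it for a further step. Checked on this step itself: 6.4 kcal/mol from the rule, 6.9 kcal/mol from the calculation, a distance of 0.5 kcal/mol, inside the margin.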